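`C[Si:6](C)(C)[N:8]1C[C@H](C2CC2)[C:5]1=[O:9]`

Si6-N8 has to break and Si6-O9 has to form: you can read both off the reaction as drawn, `C[Si:6](C)(C)[N:8]1C[C@H](C2CC2)[C:5]1=[O:9]>>C[Si:6](C)(C)[O:9][C:5]1=[N:8]C[C@@H]1C1CC1`. The step drawn here, read from left to right, is a 1,3-shift of a silyl group from nitrogen to oxygen. What is the reactant? It is a four-membered lactam ring, built from N8, C5 and two further carbon atoms. N8 is the ring nitrogen, and it carries the trimethylsilyl group through Si6, so you have three methyl groups and N8 around that silicon. C5 is the carbonyl carbon of the ring, with O9 doubly bonded to it. Where do the other two ring atoms sit? Going round from N8 you meet a methylene carbon, then a carbon with one hydrogen and a cyclopropyl group, and that carbon is bonded to C5. Which atoms take part, then? Four: Si6, N8, C5 and O9, and they form a chain in the reactant, O9 on C5, C5 on N8, N8 on Si6. Note that O9 and Si6 stand at the two ends of that chain, with no bond between them in the reactant. Besides Si6-N8 and Si6-O9, two bonds change order as drawn. N8-C5 rises to a double bond. C5-O9 drops to a single bond. What do you get? In the product O9 bears the trimethylsilyl group and C5, and N8 bears no silicon: it has its double bond to C5 and its single bond to the methylene carbon. The four-membered ring stays, now with that new double bond inside it, and the cyclopropyl group stays on its ring carbon, next to C5. Geometries from B3LYP-D3(BJ)/def2-SVP; on them electronic energies in the gas phase, barriers from the reactant at its lowest located minimum. Between B3LYP/def2-SVP and B3LYP-D3(BJ)/def2-SVP this step's barrier moves by +0.3 kcal/mol: from 38.3 kcal/mol to 38.6 kcal/mol. That move has a median of +1.0 kcal/mol in its class (77 steps computed alike) and runs from +0.5 kcal/mol to +1.5 kcal/mol in eight of ten: this step lies under the lower end of that span. What to allow for on a next step of this class computed alike: 0.5 kcal/mol around the barrier at B3LYP/def2-SVP with the class's median added, as in eight of ten or more of these steps. This step's own sum, 39.3 kcal/mol, misses its barrier at B3LYP-D3(BJ)/def2-SVP by 0.7 kcal/mol: more than the allowance.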